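Exam question: for the step `CC(=O)O[C@:7]1(C)[CH:2]=[CH:8][O:6]1>>CC(=O)O/[C:7](C)=[CH:2]/[CH:8]=[O:6]`, how high is the barrier, and what does the number become when the same structures are taken to other levels of theory?

Start with the reactant. C7 carries a methyl group and an acetoxy group, the latter bound through its single-bonded oxygen, and C7 is also bonded to O6 and C2. C2 and C8 each bear one hydrogen and are joined by a double bond. O6 links C8 back to C7, so C7, C2, C8 and O6 make a four-membered ring. Both substituents therefore stand on the ring carbon next to O6, while C8, the other neighbour of O6, bears only its hydrogen. As drawn, from left to right, this step is a four-electron ring opening of a 2H-oxete. Across the step, O6-C7 breaks, O6-C8 rises to a double bond, C2-C7 rises to a double bond, and C8-C2 drops to a single bond. The methyl and acetoxy groups stay on C7, and C8 ends as an aldehyde carbon.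

The saddle point and the minima on both sides were optimised at B3LYP-D3(BJ)/def2-SVP, and each other level here is a single point on those structures. Three questions are open. What barrier does each level give? What reaction energy does each level give? How far does each barrier lie from the barrier at the level of the optimisation?

The level is B3LYP-D3(BJ)/def2-SVP in the gas phase and the energies are given in electronic energy, unless something else is named; a barrier is counted from the reactant at its lowest located minimum. The step has a barrier of 16.5 kcal/mol in electronic energy above the reactant at its lowest located minimum at B3LYP-D3(BJ)/def2-SVP in the gas phase. With another basis set and the same functional name, the structures carry a barrier of 16.1 kcal/mol in electronic energy above the reactant at its lowest located minimum at B3LYP-D3(BJ)/6-31G(d)//B3LYP-D3(BJ)/def2-SVP in the gas phase. A second functional on that basis set brings a barrier of 24.5 kcal/mol in electronic energy above the reactant at its lowest located minimum at M06-2X/6-31G(d)//B3LYP-D3(BJ)/def2-SVP in the gas phase. The same name on the next basis set brings a barrier of 23.3 kcal/mol in electronic energy above the reactant at its lowest located minimum at M06-2X/def2-TZVP//B3LYP-D3(BJ)/def2-SVP in the gas phase. A third functional on that basis set closes the series with a barrier of 19.2 kcal/mol in electronic energy above the reactant at its lowest located minimum at PBE0-D3(BJ)/def2-TZVP//B3LYP-D3(BJ)/def2-SVP in the gas phase.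

Now the two ends of the step, taken in the same order. The calculation starts from a reaction energy of -26.7 kcal/mol in electronic energy between the separate, relaxed molecules of the two sides at B3LYP-D3(BJ)/def2-SVP in the gas phase. Next stands a reaction energy of -26.6 kcal/mol in electronic energy between the separate, relaxed molecules of the two sides at B3LYP-D3(BJ)/6-31G(d)//B3LYP-D3(BJ)/def2-SVP in the gas phase. The second functional name contributes a reaction energy of -20.2 kcal/mol in electronic energy between the separate, relaxed molecules of the two sides at M06-2X/6-31G(d)//B3LYP-D3(BJ)/def2-SVP in the gas phase, and on its other basis set a reaction energy of -20.2 kcal/mol in electronic energy between the separate, relaxed molecules of the two sides at M06-2X/def2-TZVP//B3LYP-D3(BJ)/def2-SVP in the gas phase. The third name contributes a reaction energy of -21.3 kcal/mol in electronic energy between the separate, relaxed molecules of the two sides at PBE0-D3(BJ)/def2-TZVP//B3LYP-D3(BJ)/def2-SVP in the gas phase.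

What remains is the shift of each barrier against the level of the optimisation. Beginning with the basis set, in electronic energy in the gas phase, the change from B3LYP-D3(BJ)/def2-SVP to B3LYP-D3(BJ)/6-31G(d)//B3LYP-D3(BJ)/def2-SVP moves the barrier, counted from the reactant at its lowest located minimum, by 0.4 kcal/mol, which counts as about the same. For the second functional name on that basis set, in electronic energy in the gas phase, the change from B3LYP-D3(BJ)/def2-SVP to M06-2X/6-31G(d)//B3LYP-D3(BJ)/def2-SVP raises the barrier, counted from the reactant at its lowest located minimum, by 8.0 kcal/mol. On its other basis set, in electronic energy in the gas phase, the change from B3LYP-D3(BJ)/def2-SVP to M06-2X/def2-TZVP//B3LYP-D3(BJ)/def2-SVP raises the barrier, counted from the reactant at its lowest located minimum, by 6.8 kcal/mol. Finally, in electronic energy in the gas phase, the change from B3LYP-D3(BJ)/def2-SVP to PBE0-D3(BJ)/def2-TZVP//B3LYP-D3(BJ)/def2-SVP raises the barrier, counted from the reactant at its lowest located minimum, by 2.7 kcal/mol.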